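Which bonds change along the path of `C[SiH2:6][CH2:2][C@H:8](c1ccc(Br)cc1)[F:4]>>C[SiH2:6][F:4].Brc1ccc([CH:8]=[CH2:2])cc1`, in what sequence, and how high is the barrier?

Si6 carries a methyl group, two hydrogens and the methylene carbon C2. C2 in turn is bonded to C8, which carries F4, one hydrogen and a para-bromophenyl ring. Comparing the two sides of the drawing, Si6-F4 forms, Si6-C2 and C8-F4 break, and C2-C8 rises to a double bond. As drawn, from left to right, this step is a four-centre beta-elimination of a 2-substituted ethylsilane.

From the structures one would expect C8-F4 to be the first bond to weaken, since the ring on C8 and the silyl group on C2 should hold a partial cation at C8. The forecaster reasoned that silicon could accept the departing fluorine as a fifth ligand, so Si6-F4 should change earlier along the path than Si6-C2. The saddle should then sit roughly midway between the reactant and product geometries. The forecaster judged that the fluorine transfer and the loss of the silyl group would be separated in time, so the path should run in two stages, first the migration of fluorine to silicon, then the collapse to the products. The forecaster expected the strength of the carbon-fluorine bond to be the main cost of the barrier, offset by the new silicon-fluorine bond and by the groups that would hold the cation.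

Unless something else is named, barriers are counted from the minimum at the reactant end of the path and given in electronic energy, in the gas phase, at B3LYP-D3(BJ)/def2-SVP. Bond orders are Wiberg bond orders in the IAO basis.

The bonds to watch are Si6-F4, Si6-C2 and C8-F4: 49% into the stretch of the path in which the bonds change, the electronic energy at B3LYP-D3(BJ)/def2-SVP in the gas phase stands at 31.3 kcal/mol above the minimum at the reactant end of the path; Si6-F4 is 1.94 Å long (bond order 0.30), Si6-C2 is 2.05 Å long (0.61), C8-F4 is 1.89 Å long (0.34).

Where does the transition state lie? The transition state comes at 52% of the stretch of the path in which the bonds change. The blind forecast that the transition state would be central holds: judged by how far the bond changes have come at the transition state, 50% on average (under 40% early, over 60% late), the transition state is central; the per cent of the stretch says where it lies on the way, which is another measure.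

How high is the saddle? The calculation gives a barrier of 30.0 kcal/mol in electronic energy above the minimum at the reactant end of the path at ωB97M-V/def2-TZVP//B3LYP-D3(BJ)/def2-SVP in the gas phase, beside a barrier of 31.5 kcal/mol in electronic energy above the minimum at the reactant end of the path at B3LYP-D3(BJ)/def2-SVP in the gas phase. The blind forecast of 33.0 kcal/mol for the barrier in electronic energy above the minimum at the reactant end of the path at B3LYP-D3(BJ)/def2-SVP in the gas phase lies 1.5 kcal/mol over the calculated value and counts as a hit.

Do the bonds change together or one after the other? Along the path Si6-C2 lags behind C8-F4. In numbers, C8-F4 has made half of its change by 44% of the stretch of the path in which the bonds change, and Si6-C2 has made half of its change by 61% of that stretch. As for the two bonds at Si6, the blind forecast that Si6-F4 would change before Si6-C2 along the path stays open: the calculation does not settle it. The forecast that the path would run in two stages does not hold: along the path the bonds change in one stage.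

Look again at Si6, C2 and F4: 100% into the stretch of the path in which the bonds change, the electronic energy at B3LYP-D3(BJ)/def2-SVP in the gas phase stands at 4.3 kcal/mol above the minimum at the reactant end of the path; Si6-F4 is 1.66 Å long (bond order 0.66), Si6-C2 is 2.69 Å long (0.08), C8-F4 is 2.39 Å long (0.02). The path goes on beyond the point at 100% of that stretch: the energy there is still 22.8 kcal/mol above the minimum at the product end of the path. The step has a reaction energy of -18.5 kcal/mol in electronic energy between the minima at the two ends of the path at B3LYP-D3(BJ)/def2-SVP in the gas phase.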